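What actually sits on the reacting atoms? In `CC(C)[S@:6](=[O:5])[S:8][CH2:2]c1ccc(C(F)(F)F)cc1`, S6 carries an isopropyl group and O5, and it is bonded to S8. S8 is bonded to C2, and C2 bears H2 and a benzene ring with a trifluoromethyl group in the para position. The reaction as drawn is `CC(C)[S@:6](=[O:5])[S:8][CH2:2]c1ccc(C(F)(F)F)cc1>>CC(C)[S:6][OH:5].FC(F)(F)c1ccc([CH:2]=[S:8])cc1`. As drawn, from left to right, this step is a syn elimination of a thiosulfinate over five centres, giving a thiocarbonyl compound and a sulfenic acid.

Which bonds have to change? H2-O5 forms, while H2-C2 and S8-S6 break. C2-S8 rises to a double bond, and S6-O5 drops to a single bond. The reacting atoms form a ring of five atoms at the transition state.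

What could be foreseen from this alone? The forecaster reasoned that the sulfur-sulfur bond would cost less to break than a carbon-sulfur bond in a related sulfoxide. It reasoned that conjugation with the ring would ease the transition state. The forecaster thought the trifluoromethyl group would help the hydrogen transfer a little. The forecaster argued that the new thiocarbonyl double bond would be a poor one, and that the sulfenic acid would gain little stabilisation. From the structures the step should therefore be uphill in electronic energy, with conjugation keeping the cost from being severe.

A sceptic must first ask what a quoted energy refers to: energies are given in electronic energy at ωB97M-V/def2-TZVP//B3LYP-D3(BJ)/def2-SVP in the gas phase and a barrier is counted from the reactant at its lowest located minimum, unless something else is named.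

How high is the saddle point, then? The calculation finds a 26.0 kcal/mol barrier in electronic energy above the reactant at its lowest located minimum at ωB97M-V/def2-TZVP//B3LYP-D3(BJ)/def2-SVP in the gas phase. The blind forecast of 29.0 kcal/mol for the barrier in electronic energy above the reactant at its lowest located minimum at ωB97M-V/def2-TZVP//B3LYP-D3(BJ)/def2-SVP in the gas phase lies 3.0 kcal/mol over the calculated value.

Is that bare figure enough? Zero-point energy is the vibrational energy that a molecule keeps even in its lowest state. Next comes a 22.6 kcal/mol barrier in electronic energy with zero-point energy above the reactant at its lowest located minimum at ωB97M-V/def2-TZVP//B3LYP-D3(BJ)/def2-SVP in the gas phase. Enthalpy brings a 22.3 kcal/mol barrier in enthalpy above the reactant at its lowest located minimum at ωB97M-V/def2-TZVP//B3LYP-D3(BJ)/def2-SVP in the gas phase. Free energy is the next question, and the harmonic treatment yields a 23.3 kcal/mol barrier in free energy (harmonic, 1 atm) above the reactant at its lowest located minimum at ωB97M-V/def2-TZVP//B3LYP-D3(BJ)/def2-SVP in the gas phase. Does the standard state matter? The other standard state brings a 23.3 kcal/mol barrier in free energy (harmonic, 1 M) above the reactant at its lowest located minimum at ωB97M-V/def2-TZVP//B3LYP-D3(BJ)/def2-SVP in the gas phase. What of the low modes? Their treatment after Grimme yields a 23.1 kcal/mol barrier in free energy (low modes after Grimme, 1 atm) above the reactant at its lowest located minimum at ωB97M-V/def2-TZVP//B3LYP-D3(BJ)/def2-SVP in the gas phase. At the other standard state, the same treatment has a 23.1 kcal/mol barrier in free energy (low modes after Grimme, 1 M) above the reactant at its lowest located minimum at ωB97M-V/def2-TZVP//B3LYP-D3(BJ)/def2-SVP in the gas phase.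

One question remains: where does the count begin? Every figure so far starts at the reactant's lowest minimum, and the path itself starts at a minimum of its own. From that second zero, the calculation has a 23.9 kcal/mol barrier in electronic energy above the minimum at the reactant end of the path at ωB97M-V/def2-TZVP//B3LYP-D3(BJ)/def2-SVP in the gas phase.

Where does the step lead? It carries a reaction energy of 21.4 kcal/mol in electronic energy between the separate, relaxed molecules of the two sides at ωB97M-V/def2-TZVP//B3LYP-D3(BJ)/def2-SVP in the gas phase. The blind forecast of 12.0 kcal/mol for the reaction energy in electronic energy between the separate, relaxed molecules of the two sides at ωB97M-V/def2-TZVP//B3LYP-D3(BJ)/def2-SVP in the gas phase lies 9.4 kcal/mol under the calculated value. The path has a reaction energy of 15.9 kcal/mol in electronic energy between the minima at the two ends of the path at ωB97M-V/def2-TZVP//B3LYP-D3(BJ)/def2-SVP in the gas phase. The last figure is a reaction energy of 5.7 kcal/mol in electronic energy between the minima at the two ends of the path at B3LYP-D3(BJ)/def2-SVP in the gas phase.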